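`C/[N:9]=[N+:5](\C)[N-:4]C.c1cc([C:2]#[CH:3])co1`

Five atoms make up the ring in which the bonds change: N9, N5 and N4 of the azimine, and C2 and C3 of the alkyne. The step as drawn is `C/[N:9]=[N+:5](\C)[N-:4]C.c1cc([C:2]#[CH:3])co1>>C[N:9]1[N:5](C)[N:4](C)[C:2](c2ccoc2)=[CH:3]1`. As drawn, from left to right, this step is a 1,3-dipolar cycloaddition of an azimine to an alkyne.

On the left, the chain of N9, N5 and N4 carries a methyl group on each of its three nitrogens. N9 is joined to N5 by a double bond, N5 bears the positive formal charge and N4 the negative one. In the alkyne, C3 is the terminal carbon and bears the hydrogen, while C2 bears the furan ring. On the right, N9 is bonded to C3 and N4 is bonded to C2, so the five atoms are closed into one ring and both formal charges are gone. Two bonds form, N9-C3 and N4-C2. C3-C2 is triple in the alkyne and double in the ring on the right, and N9-N5 drops to a single bond. The furan ring and the three methyl groups keep their places on the atoms that carry them. What stays open is how these changes run along the path.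

Two conventions apply from here on. Energies are given in electronic energy at B3LYP-D3(BJ)/def2-SVP in the gas phase, unless something else is named, and a barrier is counted from the complex of the two partners. Along with this, the bond orders are of Wiberg's kind, in the IAO basis and the charges are IAO charges.

Two pairs of atoms carry the story of the path: N9 with C3, and N4 with C2. At 3% of the stretch of the path in which the bonds change the electronic energy at B3LYP-D3(BJ)/def2-SVP in the gas phase is 12.2 kcal/mol above the complex of the two partners, with N9-C3 at 2.50 Å (bond order 0.07), N4-C2 at 2.67 Å (0.05).

Where along this stretch does the transition state lie? The transition state lies at 42% of the stretch of the path in which the bonds change. Judged by how far the bond changes have come, the transition state is early.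

How high is the transition state? The computed path has a barrier in electronic energy above the complex of the two partners at B3LYP-D3(BJ)/def2-SVP in the gas phase that comes to 21.6 kcal/mol, and beside it stands a barrier in electronic energy above the complex of the two partners at ωB97M-V/def2-TZVP//B3LYP-D3(BJ)/def2-SVP in the gas phase that comes to 24.1 kcal/mol.

Do N9-C3 and N4-C2 change together, or one after the other? N9-C3 and N4-C2 are about equally far along at the transition state.

And does the path pass through one stage or through several? The path has a single stage.

Now look once more at N9 and C3, and at N4 and C2 across the ring. At 74% of the stretch of the path in which the bonds change the electronic energy at B3LYP-D3(BJ)/def2-SVP in the gas phase is 1.7 kcal/mol above the complex of the two partners, with N9-C3 at 1.66 Å (bond order 0.88), N4-C2 at 1.91 Å (0.71). At 74% of that stretch the path is not yet at its end: the energy there lies 41.7 kcal/mol above the minimum at the product end of the path. The calculation gives a reaction energy in electronic energy between the minima at the two ends of the path at B3LYP-D3(BJ)/def2-SVP in the gas phase that comes to -40.0 kcal/mol.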